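Let us put the two structures on the board, `C[C:4](N)([CH2:9][OH:8])[CH2:3]O` on the left and `C[C:4](N)([OH:8])[CH2:9][CH2:3]O` on the right, and begin where the forecaster began. The forecaster pictured a double migration across the bond that joins C4 and C9, a bond that should stay intact throughout. It reasoned that a carbon group would slide one way while the hydroxyl oxygen would slide the other way. The forecaster thought that both migrating groups would bridge the two carbons at once, in a tight cyclic array.

We can read the bookkeeping off the drawing. C4 carries a methyl group, an amino group and two hydroxymethyl arms. One arm is C9 with O8 on it, the other is C3 with its own hydroxyl group. On the way to the product C4-C3 breaks and C9-O8 breaks. In exchange C9-C3 forms and C4-O8 forms. The reacting atoms C3, C4, O8 and C9 make up a ring of four atoms at the transition state.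

Now the cost, as seen from the structures alone. The forecaster argued that an exchange of this kind would be very costly in a neutral molecule with no catalyst. It reasoned that the migrating carbon would have to bond to two centres with a single orbital, which it judged to be poor. It thought that the oxygen would have to do the same with a lone pair while its old bond stretched. The forecaster expected some help from the amino group, since C4 should turn positive as it gives up C3 before it takes on O8. Even with that help the barrier was expected to stay where four-centre exchanges of single bonds would usually lie.

Then the geometry. The forecaster reasoned that a bridging carbon would sit beyond normal bonding distance from both of its partners, and that C4-C3 should be stretched accordingly. It expected the new bond to oxygen to be slightly shorter, since it thought of oxygen as the smaller atom with a lone pair to engage. As to position, the forecaster assumed that the two migrations would be coupled and that reactant and product would be of comparable stability. From that it concluded that the saddle point should lie midway.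

We turn to the calculation, and we take the geometry before anything else. We start from C4-C3 measuring 1.54 Å at the reactant end of the path and C9-O8 measuring 1.42 Å. At the saddle point the optimised structure has C4-C3 measuring 2.30 Å at the transition state. For this carbon-carbon distance, the forecast of 2.15 Å for C4-C3 is 0.15 Å shorter than the calculated value and counts as a hit. The oxygen partner of C4 comes next, with C4-O8 measuring 2.30 Å. The forecast of 2.05 Å for C4-O8 is 0.25 Å shorter than the calculated value. The remaining two sides of the ring are C9-C3 measuring 2.09 Å and C9-O8 measuring 2.04 Å.

How high is the saddle point? A word on conventions: the level is B3LYP-D3(BJ)/def2-SVP in the gas phase and the energies are given in electronic energy, unless something else is named; a barrier is counted from the minimum at the reactant end of the path. On the same geometries we find a barrier of 97.3 kcal/mol in electronic energy above the minimum at the reactant end of the path at M06-2X/def2-TZVP//B3LYP-D3(BJ)/def2-SVP in the gas phase. A second check yields a barrier of 95.5 kcal/mol in electronic energy above the minimum at the reactant end of the path at ωB97M-V/def2-TZVP//B3LYP-D3(BJ)/def2-SVP in the gas phase. At the level of the geometry itself the climb comes out as a barrier of 94.0 kcal/mol in electronic energy above the minimum at the reactant end of the path at B3LYP-D3(BJ)/def2-SVP in the gas phase. On the height, the blind forecast of 62.0 kcal/mol for the barrier in electronic energy above the minimum at the reactant end of the path at B3LYP-D3(BJ)/def2-SVP in the gas phase lies 32.0 kcal/mol under the calculated value. Across the whole step we have a reaction energy of -7.4 kcal/mol in electronic energy between the minima at the two ends of the path at B3LYP-D3(BJ)/def2-SVP in the gas phase. At this level the product lies further below the reactant than the forecaster's guess of comparable stability suggested.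

Where along the way does the saddle point sit? For that we need one more convention: by bond order is meant the Wiberg bond order in the IAO basis, by charge the IAO charge. Among the breaking bonds, C4-C3 has made 76% of its change in bond order at the transition state, and C9-O8 has made 70% of its change in bond order. Among the forming bonds, C9-C3 has made 39% of its change in bond order, and C4-O8 has made 15% of its change in bond order. Over the ring as a whole, the four forming and breaking bonds have made 50% of their change in bond order on average. The blind forecast that the transition state would be central holds: the saddle point is central.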